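What has to be made and broken in `C[N+:9]([CH-:1][C:5](Oc1ccccc1)=[CH2:8])=[CH2:3]>>C[N:9]1[CH:1]=[C:5](Oc2ccccc2)[CH2:8][CH2:3]1`: which change falls at C3-C8, at C1-C5, at N9-C3 and at C5-C8, and what barrier does the step carry? The step drawn here, read from left to right, is a 1,5-electrocyclisation of a C-vinyl azomethine ylide.

C3-C8 forms, and it is the one bond that the drawing adds. C1-C5 rises to a double bond. N9-C3 drops to a single bond. C5-C8 drops to a single bond. No atom leaves the molecule and no hydrogen changes its place, and every other bond stays as drawn.

The reactant is an open chain of five atoms, C3, N9, C1, C5 and C8, with a methylene end at each terminus and two double bonds in the chain. C3 is the methylene end on nitrogen, and it has a double bond to N9. N9 carries a formal positive charge and a methyl group, and its third neighbour is C1. C1 bears one hydrogen and a formal negative charge, and a single bond joins it to C5. C5 bears a phenoxy group through its oxygen and has a double bond to C8, the second methylene end. C3 and C8 share no bond in this structure, and the formal charges on N9 and C1 cancel over the neutral molecule.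

New in the product is a five-membered ring of N9, C1, C5, C8 and C3, holding one double bond, between C1 and C5, and no formal charge. C3 and C8 are now ring methylene groups, N9 is a neutral ring nitrogen with its methyl group, and C1 is the ring carbon with one hydrogen, next to C5 with the phenoxy group.

Electronic energies in the gas phase, barriers from the reactant at its lowest located minimum; both levels on geometries from B3LYP-D3(BJ)/def2-SVP. From B3LYP/def2-SVP to B3LYP-D3(BJ)/def2-SVP this step's barrier goes from 12.9 kcal/mol to 11.9 kcal/mol: by -1.0 kcal/mol. The 93 steps of its class computed alike show -0.5 kcal/mol in the median for that change, eight of ten between -1.0 kcal/mol and +0.1 kcal/mol: this step lies at the lower edge of that span. A small median move, -0.5 kcal/mol: what counts on a next step of this class computed alike is the allowance, 0.6 kcal/mol around the barrier at B3LYP/def2-SVP with the median added: it held in eight of ten or more of these steps. This step's own sum, 12.4 kcal/mol, misses its barrier at B3LYP-D3(BJ)/def2-SVP by 0.5 kcal/mol: within the allowance; taken as it is, the barrier at B3LYP/def2-SVP misses that at B3LYP-D3(BJ)/def2-SVP by 1.0 kcal/mol; this step is itself among the 93 steps counted.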